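`[O+:4]([O-:3])=[CH2:7].CCO[CH:8]=[O:1]`

Start with the ring, because every bond that matters today lies in it. At the transition state the reacting atoms form a ring of five: O1, C8, O3, O4 and C7. Where do these atoms come from? Three of them belong to `[O+:4]([O-:3])=[CH2:7]`, a chain in which the methylene carbon C7 is doubly bonded to O4, O4 carries the formal positive charge, and the terminal O3 carries the negative one. The other two belong to `CCO[CH:8]=[O:1]`, where C8 is the carbonyl carbon, bearing one hydrogen and the ethoxy group, and O1 is the carbonyl oxygen.

Now look at the product, `CCO[C@@H:8]1[O:3][O:4][CH2:7][O:1]1`. You can read the changes straight off the drawings. C7-O1 forms. O3-C8 forms. C7-O4 drops to a single bond, and O1-C8 drops to a single bond as well. The formal charges on O3 and O4 are gone, the link between O3 and O4 stays, and the ethoxy group remains on C8.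

That leaves you with questions the drawings cannot answer. Where on the path does the transition state lie? How far have the two new bonds come there? How high is the barrier?

Two conventions before any number. One is that by bond order is meant the Wiberg bond order in the IAO basis. The other is that energies are given in electronic energy at B3LYP-D3(BJ)/def2-SVP in the gas phase, unless something else is named, and a barrier is counted from the complex of the two partners.

Walk with me from the reactant end and keep your eyes on the two gaps that have to close, the one from C7 to O1 and the one from O3 to C8. How many stages are there? Here the path has a single stage. And where is the top? In the calculation, the transition state comes at 38% of the stretch of the path in which the bonds change. Look at the two gaps at that very place: at 38% of the stretch of the path in which the bonds change the electronic energy at B3LYP-D3(BJ)/def2-SVP in the gas phase is 3.5 kcal/mol above the complex of the two partners, with C7-O1 at 2.06 Å (bond order 0.27), O3-C8 at 2.15 Å (0.26).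

How do the two new bonds stand against each other there? By the computed bond orders, at the transition state, O3-C8 and C7-O1 are about equally far along. And how is the position of this saddle point to be called? The verdict is that judged by how far the bond changes have come, the transition state is early.

Now the height. The climb along this path is a barrier in electronic energy above the complex of the two partners at B3LYP-D3(BJ)/def2-SVP in the gas phase that comes to 3.5 kcal/mol. A second energy on the same geometries yields a barrier in electronic energy above the complex of the two partners at ωB97M-V/def2-TZVP//B3LYP-D3(BJ)/def2-SVP in the gas phase that comes to 3.2 kcal/mol.

What remains is the product end of the path. Look once again at the same two contacts, now as sides of the closing ring, and at the energy beside them: at 96% of the stretch of the path in which the bonds change the electronic energy at B3LYP-D3(BJ)/def2-SVP in the gas phase is 26.9 kcal/mol below the complex of the two partners, with C7-O1 at 1.45 Å (bond order 0.90), O3-C8 at 1.57 Å (0.80).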